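The bonds that have to be made and broken are read from the reaction as drawn: `COC/[C:3](=[N:6]\C)[N:1]=[N+:5]=[N-:9]>>COC[c:3]1[n:6](C)[n:9][n:5][n:1]1`. As drawn, from left to right, this step is an azide-tetrazole ring closure. One bond has to be made, N6-N9, and none has to be broken. The reactant is a single open-chain molecule with two reacting ends. One end is N6, an imine nitrogen that bears a methyl group and is double-bonded to C3, the carbon that bears a methoxymethyl group. The other end is N9, the terminal nitrogen of the azide group, which is attached to C3 through N1 and is drawn with a formal negative charge on N9 and a formal positive charge on N5. The product is a single neutral molecule, a tetrazole, whose five-membered ring consists of C3, N6, N9, N5 and N1. Written with alternating bonds, this ring has C3-N1 risen to a double bond and N6-C3 and N1-N5 each dropped to a single bond. Each reaction energy is the difference between the reactant and the product, each at its lowest located minimum: what the product side has, less what the reactant side has; geometries, harmonic frequencies and energies are all computed at B3LYP-D3(BJ)/def2-SVP in the gas phase; in this class one molecule becomes another. The correction of this step is +1.9 kcal/mol: its reaction energy is -18.3 kcal/mol in electronic energy and -16.4 kcal/mol with zero-point energy. Every vibration keeps some energy even at absolute zero, its zero-point energy; as many molecules leave as entered, and what changes is how stiff the vibrations are. Over 14,077 computed steps of every class in which one molecule becomes another (up to 26 non-hydrogen atoms), the corrections centre on a median of 0.0 kcal/mol, with four in five between -0.9 kcal/mol and +1.8 kcal/mol; without a class to go by, the estimate is the electronic reaction energy itself, give or take 1.8 kcal/mol. +1.0 kcal/mol is the median correction of 401 counted steps of this one class; four in five of them lie from +0.9 kcal/mol to +1.7 kcal/mol; this step lies over that range. With the class known, add 1.0 kcal/mol to a further step's electronic reaction energy to get the one with zero-point energy, with a margin of 0.7 kcal/mol, as far as that range reaches from the median; the two margins come from how far the corrections scatter; the error of the level itself is in neither. Here the rule by the count of molecules leaves -18.3 kcal/mol as it stands, and the calculation gives -16.4 kcal/mol: a gap of 1.9 kcal/mol, outside that rule's margin of 1.8 kcal/mol. With the class known, -18.3 kcal/mol plus 1.0 kcal/mol comes to -17.3 kcal/mol, which leaves 0.9 kcal/mol to the computed -16.4 kcal/mol, outside the class's margin of 0.7 kcal/mol; the nearer estimate is the class's.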